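`C=C(C[CH:3]=[O:1])[CH:2]([NH2:4])[CH2:6]O`

C3-C6 and O1-H4 have to be made, and C6-C2 and N4-H4 have to be broken, in the step `C=C(C[CH:3]=[O:1])[CH:2]([NH2:4])[CH2:6]O>>[H]/[N:4]=[CH:2]/C(=C)C[CH:3]([OH:1])[CH2:6]O`. What changes in this step is this: a carbon-carbon bond forms, a hydrogen-oxygen bond forms, a carbon-carbon bond breaks, a hydrogen-nitrogen bond breaks, a carbon-nitrogen single bond becomes a double bond and a carbon-oxygen double bond becomes a single bond; the class of this step holds steps that start from one molecule, taken from a public data set and computed anew, that share one pattern of such changes with it. Of a structure only the changing bonds, and which of them have an atom in common, decide on membership; 10 non-hydrogen atoms is the largest member's size. The reactant is an acyclic molecule with four functional groups: an aldehyde, a primary amine, a primary alcohol and a terminal alkene. C3 is the aldehyde carbon, and it bears one hydrogen and the doubly bonded O1. Two unlabelled carbons separate C3 from C2: a methylene group on C3, then the alkene carbon, which carries a terminal methylene through its double bond. C2 bears one hydrogen, the amino nitrogen N4 and C6. C6 is a methylene carbon bearing the hydroxyl group of the alcohol, and H4 is one of the two hydrogens on N4. At the saddle point the reacting atoms C2, N4, H4, O1, C3 and C6 form a ring of six atoms. In the product, C2 is an imine carbon that bears one hydrogen and is doubly bonded to N4, which bears one hydrogen. C3 is now the carbon of a secondary alcohol, bearing the new hydroxyl group O1-H4 and, through the new bond, C6 with its hydroxyl group. The geometries come from B3LYP-D3(BJ)/def2-SVP; the barriers, electronic energies in the gas phase, count from the minimum at the reactant end of the path. At B3LYP/def2-SVP this step's barrier is 56.5 kcal/mol, at B3LYP-D3(BJ)/def2-SVP 54.5 kcal/mol: a move by -2.0 kcal/mol. That move has a median of -0.8 kcal/mol in its class (60 steps computed alike) and runs from -2.0 kcal/mol to +0.3 kcal/mol in eight of ten: this step lies at the lower edge of that span. The class's median move, -0.8 kcal/mol, is smaller than the allowance, so it is the allowance that counts; take the barrier at B3LYP/def2-SVP of a next step computed alike and add the median of its class; the barrier at B3LYP-D3(BJ)/def2-SVP should lie within 1.2 kcal/mol of that: of the steps counted, eight of ten or more bear that out. Taken as it is, this step's barrier at B3LYP/def2-SVP misses the one at B3LYP-D3(BJ)/def2-SVP by 2.0 kcal/mol; once the median is added the distance is 1.2 kcal/mol (the sum: 55.7 kcal/mol): within the allowance. This step belongs to the 60 steps counted. B3LYP-D3(BJ)/def2-SVP puts this step's barrier too low: on the same geometries ωB97M-V/def2-TZVP gives 65.8 kcal/mol.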